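`CC(=O)O[C:1]([CH:3]=[CH2:2])=[CH2:6].O=[N+]([O-])[CH:9]=[CH2:8]`

Bonds to make: C2-C8 forms and C6-C9 forms. Nothing has to break outright. I write the two molecules down. The diene is `CC(=O)O[C:1]([CH:3]=[CH2:2])=[CH2:6]`, with the acetoxy group on C1. The alkene is `O=[N+]([O-])[CH:9]=[CH2:8]`, with the nitro group on C9.

I walk through the diene. C2 and C6 are its two methylene ends. C3 and C1 are its inner carbons. C2-C3 drops to a single bond. C1-C6 drops to a single bond. C3-C1 rises to a double bond. In the alkene, C8-C9 drops to a single bond. The product is `CC(=O)O[C:1]1=[CH:3][CH2:2][CH2:8][C@H:9]([N+](=O)[O-])[CH2:6]1`, a cyclohexene that carries the acetoxy group on the ring double bond. The nitro group ends up on C9, and C9 is bonded to C6, the carbon next to C1. I commit to that connectivity.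

Now the saddle point. The reacting atoms C1, C3, C2, C8, C9 and C6 form a ring of six atoms there, and the arrangement is endo. The saddle point and the minima on both sides were optimised at B3LYP-D3(BJ)/def2-SVP in the gas phase. Every other level is a single point on those same geometries.

What do I want to know? How high is the barrier at the geometry's own level? What does each of the other three levels give for it? And what does each give for the reaction energy?

I need a convention. From here on, energies are given in electronic energy at B3LYP-D3(BJ)/def2-SVP in the gas phase, unless something else is named, and a barrier is counted from the separated molecules.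

The barriers come next. At the geometry's own level I find an 8.1 kcal/mol barrier in electronic energy above the separated molecules at B3LYP-D3(BJ)/def2-SVP in the gas phase. I take the other levels one by one. The next level yields a 14.7 kcal/mol barrier in electronic energy above the separated molecules at M06-2X/def2-TZVP//B3LYP-D3(BJ)/def2-SVP in the gas phase. After that I have a 10.4 kcal/mol barrier in electronic energy above the separated molecules at PBE0-D3(BJ)/def2-TZVP//B3LYP-D3(BJ)/def2-SVP in the gas phase. The fourth value is a 15.6 kcal/mol barrier in electronic energy above the separated molecules at ωB97X-D/6-311+G(d,p)//B3LYP-D3(BJ)/def2-SVP in the gas phase.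

Now the reaction energies, in the same order of levels. The geometry's own level has a -52.5 kcal/mol reaction energy in electronic energy between the separate, relaxed molecules of the two sides at B3LYP-D3(BJ)/def2-SVP in the gas phase. Then comes a -51.3 kcal/mol reaction energy in electronic energy between the separate, relaxed molecules of the two sides at M06-2X/def2-TZVP//B3LYP-D3(BJ)/def2-SVP in the gas phase. I note a -56.3 kcal/mol reaction energy in electronic energy between the separate, relaxed molecules of the two sides at PBE0-D3(BJ)/def2-TZVP//B3LYP-D3(BJ)/def2-SVP in the gas phase. The remaining entry is a -54.8 kcal/mol reaction energy in electronic energy between the separate, relaxed molecules of the two sides at ωB97X-D/6-311+G(d,p)//B3LYP-D3(BJ)/def2-SVP in the gas phase.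

That leaves the shifts of the barrier against the geometry's own level. Going from B3LYP-D3(BJ)/def2-SVP to M06-2X/def2-TZVP//B3LYP-D3(BJ)/def2-SVP, in electronic energy in the gas phase, raises the barrier, counted from the separated molecules, by 6.6 kcal/mol. Going from B3LYP-D3(BJ)/def2-SVP to PBE0-D3(BJ)/def2-TZVP//B3LYP-D3(BJ)/def2-SVP, in electronic energy in the gas phase, raises the barrier, counted from the separated molecules, by 2.3 kcal/mol. Going from B3LYP-D3(BJ)/def2-SVP to ωB97X-D/6-311+G(d,p)//B3LYP-D3(BJ)/def2-SVP, in electronic energy in the gas phase, raises the barrier, counted from the separated molecules, by 7.6 kcal/mol.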